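`Fc1c(F)c(F)c([N:3]=[N+:5]=[N-:2])c(F)c1F.CO/[CH:1]=[CH:4]/C`

Both reactions start from the same alkene, `C/[CH:4]=[CH:1]/OC`, in which C1 carries the methoxy group and C4 carries the methyl group. Both also bring the same three-nitrogen chain of an azide, with N3 bound to an aryl ring, N5 in the middle and N2 at the free end. Drawn for the pentafluorophenyl member, the step is `Fc1c(F)c(F)c([N:3]=[N+:5]=[N-:2])c(F)c1F.CO/[CH:1]=[CH:4]/C>>CO[C@@H:1]1[N:3](c2c(F)c(F)c(F)c(F)c2F)[N:5]=[N:2][C@H:4]1C`. Two bonds form, N3-C1 and N2-C4, and a five-membered ring closes that holds N3, N5, N2, C4 and C1. In the same step, C1-C4 and N3-N5 drop to single bonds.

One thing differs: the aryl group on N3. One azide is `[N-:2]=[N+:5]=[N:3]c1c(F)c(F)c(F)c(F)c1F`, with pentafluorophenyl, and the other is `[N-:2]=[N+:5]=[N:3]c1ccc(Cl)cc1`, with 4-chlorophenyl. The group therefore sits directly on an atom that gains a bond. The other nitrogen that gains a bond, N2, lies two bonds away from N3, across N5. What does this exchange do to the barrier? How do the two new bonds stand at each transition state? And does the exchange reach the end of the step?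

Energies come in here: energies are given in electronic energy at ωB97M-V/def2-TZVP//B3LYP-D3(BJ)/def2-SVP in the gas phase and a barrier is counted from the separated molecules, unless something else is named. For the barrier itself, from the 4-chlorophenyl member to the pentafluorophenyl member the barrier in electronic energy above the separated molecules at ωB97M-V/def2-TZVP//B3LYP-D3(BJ)/def2-SVP in the gas phase goes down by 3.0 kcal/mol, from 19.1 kcal/mol to 16.1 kcal/mol.

Now the two transition states, each in turn. The charges are IAO charges and the bond orders are of Wiberg's kind, in the IAO basis, at B3LYP-D3(BJ)/def2-SVP. The bond that the exchange touches directly is N3-C1, which ends at the aryl-bearing nitrogen, and N2-C4 is its partner in closing the ring. How far has each of them come? At the transition state of the pentafluorophenyl member, N3-C1 is less advanced than N2-C4. Turning to the other azide, at the transition state of the 4-chlorophenyl member, N3-C1 is less advanced than N2-C4. Where on the path do these structures stand? The transition state is early in both members.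

What do the two members show, side by side, for these two bonds and for the four atoms that gain them? The two members are about the same in the share of its change in bond order that N3-C1 has made, the share of its change in bond order that N2-C4 has made, the charge on N3, the charge on N2, the charge on C1 and the charge on C4, all at the transition state.

The end of the step remains, the ring compounds `CO[C@H]1[C@H](C)N=NN1c1c(F)c(F)c(F)c(F)c1F` and `CO[C@H]1[C@H](C)N=NN1c1ccc(Cl)cc1`. The reaction energy in electronic energy between the separate, relaxed molecules of the two sides at ωB97M-V/def2-TZVP//B3LYP-D3(BJ)/def2-SVP in the gas phase for the 4-chlorophenyl member, -34.2 kcal/mol, and that for the pentafluorophenyl member, -34.2 kcal/mol, are about the same.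

A closing look at the two barriers comes from the method that produced the geometries, where the barrier in electronic energy above the separated molecules at B3LYP-D3(BJ)/def2-SVP in the gas phase for the 4-chlorophenyl member, 12.2 kcal/mol, is higher than that for the pentafluorophenyl member, 9.5 kcal/mol.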